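I begin with what the forecaster could see: the two structures, the bonds that change, the level, the medium and what was asked. It could see no number from the calculation. I write the step out as drawn: `CC(=O)O[C:8]([CH:2]=[CH2:6])=[CH2:5].CN(C)C(=O)[C:4]#[CH:9]>>CC(=O)O[C:8]1=[CH:2][CH2:6][C:4](C(=O)N(C)C)=[CH:9][CH2:5]1`. As drawn, from left to right, this step is a Diels-Alder reaction with an alkyne as the dienophile. Turning an acyl group about its bond to the alkyne carbon can give more than one saddle point, and only one of them is given here, so its barrier is not shown to be the lowest; a check of eight reactions of amide, aldehyde, trifluoromethyl ketone and diester alkynes (b3lyp-d3bj with def2-svp, up to five starts each) found two to four, the two lowest about the same in height on six, close on two. Partner A is `[CH2:6]=[CH:2][C:8](=[CH2:5])OC(C)=O`, which bears C2, C5, C6 and C8, and partner B is `[CH:9]#[C:4]C(=O)N(C)C`, which bears C4 and C9.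

I read the structures before anything else. In partner A the chain runs C5, C8, C2, C6. C8-C5 and C6-C2 are the two double bonds, and the acetate oxygen is attached to C8. In partner B a triple bond joins C4 and C9, and C4 carries the dimethylamide group. Two bonds form: C6-C4 and C5-C9. They close a six-membered ring in the drawn product. C8-C5 drops to a single bond. C6-C2 drops to a single bond. C2-C8 rises to a double bond. C4-C9 goes from triple to double.

Now the forecast. The forecaster reasoned that the oxygen on C8 would feed lone-pair density into the diene. It reasoned that this should give C5 the largest coefficient in the occupied orbital. The forecaster argued that the amide carbonyl on C4 would draw electrons out of the triple bond. It concluded that C9 should be the electron-poor end with the larger coefficient in the empty orbital. Overlap should then be strongest between C5 and C9. It expected the forming C5-C9 distance to be the shorter of the two.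

The forecaster thought three things should bear on the barrier. An alkyne should be a poorer dienophile than a comparable alkene. A tertiary amide should activate it only modestly. The matched pair of groups should still bring the barrier down from that of an unsubstituted pair. The forecaster reasoned that two pi bonds would become two sigma bonds and that the step should release much energy. It concluded that the transition state should lie early.

I turn to the calculation and walk the path. The path runs in one stage. I take the geometry now. The optimised transition state has a C5-C9 distance of 2.17 Å at the transition state. The forecast of 2.15 Å for C5-C9 came out 0.02 Å too short, which counts as a hit. For the other new bond the same structure shows a C6-C4 distance of 2.41 Å. The forecast of 2.40 Å for C6-C4 came out 0.01 Å too short, which counts as a hit. I go on to the end of the path, where the ring is closed. There I find a C5-C9 distance of 1.50 Å at the product end of the path and a C6-C4 distance of 1.51 Å.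

Distances done, I take the bond orders. Bond orders are Wiberg bond orders in the IAO basis and charges are IAO charges, at B3LYP-D3(BJ)/def2-SVP. The new bonds show a bond order of 0.35 for C5-C9 at the transition state and a bond order of 0.23 for C6-C4. Along the old diene chain I find a bond order of 1.28 for C2-C8, a bond order of 1.62 for C6-C2 and a bond order of 1.50 for C8-C5. The alkyne has a bond order of 2.48 for C4-C9. C5-C9 stands at 34% of its change in bond order, and C6-C4 stands at 23% of its change in bond order. The two forming bonds have made 29% of their change in bond order on average. The blind forecast that the transition state would be early holds: the transition state is early.

I check the charge on each partner. Partner A has given up 0.08 e of charge at the transition state, and partner B has taken up 0.08 e of charge at the transition state.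

The energies remain. Unless something else is named, barriers are counted from the separated molecules and given in electronic energy, in the gas phase, at ωB97M-V/def2-TZVP//B3LYP-D3(BJ)/def2-SVP. For the whole step the calculation has a -67.2 kcal/mol reaction energy at ωB97M-V/def2-TZVP//B3LYP-D3(BJ)/def2-SVP in the gas phase, in electronic energy, between the separate, relaxed molecules of the two sides. I want the climb now, at every level on hand. On the geometries optimised at B3LYP-D3(BJ)/def2-SVP, the saddle point's and those of the minima on both sides, the barrier in electronic energy above the separated molecules in the gas phase comes to 10.4 kcal/mol at B3LYP-D3(BJ)/def2-SVP, 16.2 kcal/mol at M06-2X/def2-TZVP, 11.0 kcal/mol at PBE0-D3(BJ)/def2-TZVP, 16.3 kcal/mol at ωB97X-D/6-311+G(d,p) and 16.0 kcal/mol at ωB97M-V/def2-TZVP. The blind forecast of 19.0 kcal/mol for the barrier in electronic energy above the separated molecules at ωB97M-V/def2-TZVP//B3LYP-D3(BJ)/def2-SVP in the gas phase came out 3.0 kcal/mol too high.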